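`c1coc(/[CH:3]=[CH:6]/COC/[CH:1]=[CH:9]/[CH:2]=[CH2:7])n1`

A: As drawn, C3 carries an oxazole ring and C6 a methylene of an ether link, whose other methylene sits on C1. C7 is a bare methylene end. Here is the step: `c1coc(/[CH:3]=[CH:6]/COC/[CH:1]=[CH:9]/[CH:2]=[CH2:7])n1>>c1coc([C@@H:3]2[CH2:7][CH:2]=[CH:9][C@H:1]3COC[C@H:6]32)n1`.

B: Which bonds change?

A: C7-C3 forms and C1-C6 forms. C2-C9 rises to a double bond. C3-C6 drops to a single bond, C7-C2 drops to a single bond, and C9-C1 drops to a single bond. The product has a six-membered carbocycle fused to a five-membered ring that holds the ether oxygen.

A: As drawn, from left to right, this step is an intramolecular Diels-Alder reaction.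

B: What would one expect of the barrier from the structures alone?

A: The forecaster reasoned that the short tether holds the diene and the dienophile near each other. It reasoned that the oxazole should polarize the dienophile and lower its empty orbital. The forecaster expected a cost from the diene's need for its s-cis form. It also expected a cost from the oxazole's lost conjugation. Overall the barrier should sit a little below that of an unactivated parent reaction.

B: And the energy of the whole step?

A: The forecaster reasoned that turning two pi bonds into two sigma bonds should be strongly downhill. It also expected the fused bicycle and the lost conjugation to give part of that back. The step should then release somewhat less than an intermolecular case.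

B: How high does the calculation put the barrier?

A: To begin, here the level is ωB97M-V/def2-TZVP//B3LYP-D3(BJ)/def2-SVP in the gas phase, energies are told in electronic energy and a barrier is measured from the reactant at its lowest located minimum, save where something else is named. The calculation gives a barrier of 25.4 kcal/mol at ωB97M-V/def2-TZVP//B3LYP-D3(BJ)/def2-SVP in the gas phase, in electronic energy, above the reactant at its lowest located minimum. The blind forecast of 22.0 kcal/mol for the barrier in electronic energy above the reactant at its lowest located minimum at ωB97M-V/def2-TZVP//B3LYP-D3(BJ)/def2-SVP in the gas phase was 3.4 kcal/mol too low.

B: And once the vibrations count?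

A: With zero-point energy the saddle point stands at a barrier of 26.2 kcal/mol at ωB97M-V/def2-TZVP//B3LYP-D3(BJ)/def2-SVP in the gas phase, in electronic energy with zero-point energy, above the reactant at its lowest located minimum. Enthalpy brings a barrier of 25.0 kcal/mol at ωB97M-V/def2-TZVP//B3LYP-D3(BJ)/def2-SVP in the gas phase, in enthalpy, above the reactant at its lowest located minimum. In free energy the figure is a barrier of 29.0 kcal/mol at ωB97M-V/def2-TZVP//B3LYP-D3(BJ)/def2-SVP in the gas phase, in free energy (harmonic, 1 atm), above the reactant at its lowest located minimum.

B: What about the soft vibrations?

A: In the treatment of low modes after Grimme, each vibration's entropy lies between that of a harmonic oscillator and that of a free rotor, the softer the vibration the closer to the rotor, while zero-point energy and enthalpy stay harmonic. That treatment, at the other standard state, brings a barrier of 28.2 kcal/mol at ωB97M-V/def2-TZVP//B3LYP-D3(BJ)/def2-SVP in the gas phase, in free energy (low modes after Grimme, 1 M), above the reactant at its lowest located minimum.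

B: And other functionals on the same geometries?

A: On the geometries optimised at B3LYP-D3(BJ)/def2-SVP, the saddle point's and those of the minima on both sides, the barrier in electronic energy above the reactant at its lowest located minimum in the gas phase comes to 21.7 kcal/mol at B3LYP-D3(BJ)/def2-SVP, 23.1 kcal/mol at M06-2X/6-31G(d), 20.1 kcal/mol at PBE0-D3(BJ)/def2-TZVP, 26.6 kcal/mol at ωB97X-D/def2-TZVP and 25.4 kcal/mol at ωB97M-V/def2-TZVP.

B: And with a continuum around the molecule?

A: For acetonitrile, going from the gas phase to the SMD (solvation model based on density) continuum model of acetonitrile at B3LYP-D3(BJ)/def2-SVP, in electronic energy, moves the barrier, counted from the reactant at its lowest located minimum, by 0.5 kcal/mol: the two values count as about the same. For toluene, going from the gas phase to the SMD (solvation model based on density) continuum model of toluene at B3LYP-D3(BJ)/def2-SVP, in electronic energy, moves the barrier, counted from the reactant at its lowest located minimum, by 0.5 kcal/mol: the two values count as about the same.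

B: Where does the step lead?

A: The step has a reaction energy of -38.4 kcal/mol at ωB97M-V/def2-TZVP//B3LYP-D3(BJ)/def2-SVP in the gas phase, in electronic energy, between the reactant and the product, each at its lowest located minimum. The blind forecast of -37.0 kcal/mol for the reaction energy in electronic energy between the reactant and the product, each at its lowest located minimum at ωB97M-V/def2-TZVP//B3LYP-D3(BJ)/def2-SVP in the gas phase was 1.4 kcal/mol too high, which counts as a hit.

B: And along the path itself?

A: There it shows a reaction energy of -41.4 kcal/mol at ωB97M-V/def2-TZVP//B3LYP-D3(BJ)/def2-SVP in the gas phase, in electronic energy, between the minima at the two ends of the path.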